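`CCC(=O)c1ccc(/[N:3]=[CH:7]/[C:8](C)=[N+:4]=[N-:2])cc1`

N3-N2 is the one new bond to be made in `CCC(=O)c1ccc(/[N:3]=[CH:7]/[C:8](C)=[N+:4]=[N-:2])cc1>>CCC(=O)c1ccc(-[n:3]2[cH:7][c:8](C)[n:4][n:2]2)cc1`, and no bond has to be broken outright. The rest is a reshuffling of bond orders along the chain. N3-C7 drops to a single bond and C7-C8 rises to a double bond, as a Kekulé drawing of the product shows. C8-N4 drops to a single bond too, while N4-N2 stays double in that drawing, though its computed bond order changes.

Now look at the starting material. An aryl ring carries the imine nitrogen N3, and the imine carbon C7, which bears one hydrogen, is joined to C8. C8 carries a methyl group and is the carbon end of a diazo group, with the formal plus charge on N4 and the formal minus charge on N2. Imine and diazo group thus stand next to each other in one open chain. As drawn, the aryl ring on N3 and C8 on C7 lie on opposite sides of the N3-C7 double bond, so the lone pair of N3 lies on the side of C8.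

Count along the chain from N3 through C7, C8 and N4 to N2: that makes five atoms, so joining the two ends gives a five-membered ring. The step needs one molecule only. The product is that ring, a triazole, with the aryl ring on N3, the hydrogen on C7 and the methyl group on C8, and N2 is bonded to both N3 and N4. The two formal charges of the diazo group are gone in the product as drawn. The propanoyl group stands para to N3 on the aryl ring, and none of its bonds changes.

What does it cost to bring N2 onto N3?

Energies are electronic, at B3LYP-D3(BJ)/def2-SVP; the barrier is counted from the minimum at the reactant end of the path; each number in a solvent rests on single points at the gas-phase geometries and is set against the gas phase; 0.5 kcal/mol or less counts as about the same. The calculation finds a barrier of 6.7 kcal/mol in the gas phase for this ring closure. In the conductor-like model acetonitrile raises the barrier by 0.8 kcal/mol and toluene raises it by 0.5 kcal/mol: the second counts as about the same as in the gas phase. In SMD acetonitrile raises the barrier by 0.2 kcal/mol and toluene lowers it by 0.2 kcal/mol: both count as about the same as in the gas phase. The two continuum models part most for toluene: SMD gives a barrier 0.7 kcal/mol lower than the conductor-like model. By charge is meant the IAO charge. The labelled atoms are N3, the nitrogen bearing the aryl ring, C7, the carbon bearing the hydrogen, C8, the carbon bearing the methyl group, and the diazo nitrogens N4 and N2, and at them N3-N2 forms, N3-C7 and C8-N4 drop to single bonds, C7-C8 rises to a double bond and N4-N2 changes its computed bond order. Signs aside, the labelled atoms bear 0.25 e less charge at the transition state than at the reactant end of the path. Take 100 steps computed alike whose labelled atoms bear over 0.10 e less charge, signs aside, at the transition state: acetonitrile in the conductor-like model lowers the barrier in 31 of them, leaves it about the same in 35 and raises it in 34; this step is among the 34 with the higher barrier; in SMD acetonitrile leaves this step's barrier about the same.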